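The bonds to be made and broken are named by the atom labels of the reaction `CC(=O)[N-:3][N+:8](C)=[CH2:9].CS[C:6]#[C:1]C>>CS[C:6]1=[C:1](C)[N:3](C(C)=O)[N:8](C)[CH2:9]1`. The step drawn here, read from left to right, is a 1,3-dipolar cycloaddition of an azomethine imine to an alkyne. Two bonds form, C9-C6 and N3-C1, and no bond breaks outright: every atom of the two reactants reappears in the product. The first reactant, `[CH2:9]=[N+:8](C)[N-:3]C(C)=O`, contains a chain of three atoms, C9, N8 and N3. C9 is a methylene end with two hydrogens, joined to N8 by a double bond. N8 carries a methyl group and a positive formal charge. N3 is joined to N8 by a single bond, and it carries a negative formal charge and an acetyl group, attached through the carbonyl carbon. The second reactant, `C[C:1]#[C:6]SC`, has a triple bond between C6 and C1. C6 carries a methylthio group, attached through sulfur, and C1 carries a methyl group, so neither alkyne carbon bears a hydrogen. As drawn, the two ends of the chain add across the triple bond: the methylene carbon C9 joins the sulfur-bearing C6, and the acylated nitrogen N3 joins the methyl-bearing C1. In the same step C9-N8 drops to a single bond, and C6-C1 drops from a triple bond to a double bond. The product, `CS[C:6]1=[C:1](C)[N:3](C(C)=O)[N:8](C)[CH2:9]1`, contains a new five-membered ring of C6, C1, N3, N8 and C9, with a double bond between the two former alkyne carbons. N3 now bears three single bonds, to the acetyl carbon, N8 and C1, and N8 bears three, to its methyl group, N3 and C9. Neither nitrogen carries a formal charge. Counted from the separated molecules; in this class two molecules meet at the saddle point; all at B3LYP-D3(BJ)/def2-SVP in the gas phase, the geometries and harmonic frequencies too. Zero-point energy is what a molecule's vibrations keep at absolute zero; a barrier takes in its change from starting point to saddle point. 5.7 kcal/mol in electronic energy, 6.8 kcal/mol with zero-point energy: a correction of +1.1 kcal/mol. Over 54 counted reactions of the class: a median of +1.0 kcal/mol, +0.7 kcal/mol to +1.2 kcal/mol for four in five. For a further reaction of the class: its electronic barrier plus 1.0 kcal/mol, margin 0.3 kcal/mol: enough in at least four of five counted reactions. 5.7 kcal/mol plus 1.0 kcal/mol makes 6.7 kcal/mol; computed: 6.8 kcal/mol; the gap, 0.1 kcal/mol, lies inside the margin.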